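`Br[C:3]([CH:1]=[CH2:6])=[CH2:4].N#Cc1cccc(C[CH:2]=[O:7])c1`

Question: which number is the barrier of this step, when one saddle point can be quoted in several kinds of energy, at several levels and in several media?

The ring of six reacting atoms, C6, C1, C3, C4, O7 and C2, runs through both partners of `Br[C:3]([CH:1]=[CH2:6])=[CH2:4].N#Cc1cccc(C[CH:2]=[O:7])c1>>N#Cc1cccc(C[C@H:2]2[CH2:6][CH:1]=[C:3](Br)[CH2:4][O:7]2)c1`. The transition state has the exo shape. In the diene `[CH2:6]=[CH:1][C:3](=[CH2:4])Br`, C3 bears the bromine, and C4 and C6 are the two methylene ends. In `N#Cc1cccc(C[CH:2]=[O:7])c1`, C2 carries the carbonyl oxygen O7 and a methylene group linked to the cyano-substituted benzene ring. As drawn, from left to right, this step is a hetero-Diels-Alder reaction of a diene with a heterodienophile.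

C6-C2 forms, and C4-O7 forms. C1-C3 rises to a double bond. C6-C1 and C3-C4 each drop to a single bond, and C2-O7 drops to a single bond.

How high does the saddle point stand, and how far does that figure move from one way of counting to the next? Energies are given in electronic energy at ωB97M-V/def2-TZVP//B3LYP-D3(BJ)/def2-SVP in the gas phase and a barrier is counted from the separated molecules, unless something else is named. On that footing, the step has a barrier that comes to 25.5 kcal/mol above the separated molecules, in electronic energy at ωB97M-V/def2-TZVP//B3LYP-D3(BJ)/def2-SVP in the gas phase.

The kinds of energy come in turn. Zero-point energy is the vibrational energy that a molecule keeps even at absolute zero. With this term included, the step has a barrier that comes to 27.7 kcal/mol above the separated molecules, in electronic energy with zero-point energy at ωB97M-V/def2-TZVP//B3LYP-D3(BJ)/def2-SVP in the gas phase. Enthalpy comes next, with a barrier that comes to 26.8 kcal/mol above the separated molecules, in enthalpy at ωB97M-V/def2-TZVP//B3LYP-D3(BJ)/def2-SVP in the gas phase. For free energy, the calculation gives a barrier that comes to 41.5 kcal/mol above the separated molecules, in free energy (harmonic, 1 atm) at ωB97M-V/def2-TZVP//B3LYP-D3(BJ)/def2-SVP in the gas phase. Treating the low modes in Grimme's way brings a barrier that comes to 42.5 kcal/mol above the separated molecules, in free energy (low modes after Grimme, 1 atm) at ωB97M-V/def2-TZVP//B3LYP-D3(BJ)/def2-SVP in the gas phase. What does the choice of standard state do? The harmonic treatment then comes to a barrier that comes to 39.6 kcal/mol above the separated molecules, in free energy (harmonic, 1 M) at ωB97M-V/def2-TZVP//B3LYP-D3(BJ)/def2-SVP in the gas phase. The treatment of low modes after Grimme comes to a barrier that comes to 40.6 kcal/mol above the separated molecules, in free energy (low modes after Grimme, 1 M) at ωB97M-V/def2-TZVP//B3LYP-D3(BJ)/def2-SVP in the gas phase.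

What happens when the geometries stay and the level changes? Across the functionals and basis sets, one set of structures, the saddle point and the minima on both sides as optimised at B3LYP-D3(BJ)/def2-SVP, gives a barrier in electronic energy above the separated molecules in the gas phase of 19.4 kcal/mol at B3LYP-D3(BJ)/def2-SVP, 17.7 kcal/mol at PBE0-D3(BJ)/def2-SVP, 20.4 kcal/mol at PBE0-D3(BJ)/def2-TZVP and 25.5 kcal/mol at ωB97M-V/def2-TZVP. Against the level of the geometries, the comparison runs as follows for the smaller basis set: from B3LYP-D3(BJ)/def2-SVP to PBE0-D3(BJ)/def2-SVP//B3LYP-D3(BJ)/def2-SVP the barrier, counted from the separated molecules, falls by 1.7 kcal/mol; both barriers are in electronic energy in the gas phase. For the triple-zeta basis set, from B3LYP-D3(BJ)/def2-SVP to PBE0-D3(BJ)/def2-TZVP//B3LYP-D3(BJ)/def2-SVP the barrier, counted from the separated molecules, moves by 1.0 kcal/mol: the two values count as about the same; both barriers are in electronic energy in the gas phase.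

The medium is the final thing to vary, with two continuum models for each of two solvents. For the one solvent, at B3LYP-D3(BJ)/def2-SVP, in electronic energy, a conductor-like polarizable continuum model of acetonitrile in place of the gas phase raises the barrier, counted from the separated molecules, by 2.3 kcal/mol, and at B3LYP-D3(BJ)/def2-SVP, in electronic energy, the SMD (solvation model based on density) continuum model of acetonitrile in place of the gas phase raises the barrier, counted from the separated molecules, by 1.7 kcal/mol. For the other solvent, at B3LYP-D3(BJ)/def2-SVP, in electronic energy, a conductor-like polarizable continuum model of toluene in place of the gas phase raises the barrier, counted from the separated molecules, by 1.2 kcal/mol, and at B3LYP-D3(BJ)/def2-SVP, in electronic energy, the SMD (solvation model based on density) continuum model of toluene in place of the gas phase moves the barrier, counted from the separated molecules, by 1.0 kcal/mol: the two values count as about the same.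

The step leads to `N#Cc1cccc(C[C@H]2CC=C(Br)CO2)c1`. It has a -22.2 kcal/mol reaction energy between the minima at the two ends of the path, in electronic energy at B3LYP-D3(BJ)/def2-SVP in the gas phase. It also has a -24.4 kcal/mol reaction energy between the minima at the two ends of the path, in electronic energy at ωB97M-V/def2-TZVP//B3LYP-D3(BJ)/def2-SVP in the gas phase.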